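We begin with the ring of five atoms in which the bonds change, and we write the step out in full: `CC(=O)[N-:4]/[N+:9](C)=[N:3]/C(F)F.CO[C:7]#[CH:6]>>CO[C:7]1=[CH:6][N:3](C(F)F)[N:9](C)[N:4]1C(C)=O`. As drawn, from left to right, this step is a 1,3-dipolar cycloaddition of an azimine to an alkyne. The atoms of that ring are N4, N9 and N3 from `CC(=O)[N-:4]/[N+:9](C)=[N:3]/C(F)F`, and C7 and C6 from `[CH:6]#[C:7]OC`. In the drawing of the azimine, N4 carries the negative charge and the acetyl group, N9 carries the positive charge and a methyl group, and N3 carries the difluoromethyl group. On the alkyne, C7 bears the methoxy group and C6 a hydrogen. Two bonds form, N3-C6 and N4-C7. N3-N9, double as drawn, drops to a single bond.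

How high is the climb to the saddle point? And when we say "the barrier", which number do we mean? What happens to that number as we change the kind of energy, and what happens as we change the level?

To fix our convention, energies are given in electronic energy at ωB97M-V/def2-TZVP//B3LYP-D3(BJ)/def2-SVP in the gas phase, unless something else is named, and a barrier is counted from the separated molecules. The calculation gives this saddle point a barrier in electronic energy above the separated molecules at ωB97M-V/def2-TZVP//B3LYP-D3(BJ)/def2-SVP in the gas phase that comes to 14.3 kcal/mol. Now we go through the kinds of energy on the board, one at a time. With zero-point energy included, we write a barrier in electronic energy with zero-point energy above the separated molecules at ωB97M-V/def2-TZVP//B3LYP-D3(BJ)/def2-SVP in the gas phase that comes to 15.3 kcal/mol.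

The enthalpy of activation is the enthalpy of the saddle point minus that of the separated molecules, with zero-point energy, thermal energy and the pressure-volume term included. For this step we have a barrier in enthalpy above the separated molecules at ωB97M-V/def2-TZVP//B3LYP-D3(BJ)/def2-SVP in the gas phase that comes to 14.7 kcal/mol. The next entry is a barrier in free energy (harmonic, 1 atm) above the separated molecules at ωB97M-V/def2-TZVP//B3LYP-D3(BJ)/def2-SVP in the gas phase that comes to 28.7 kcal/mol. Treating the low modes after Grimme, we arrive at a barrier in free energy (low modes after Grimme, 1 atm) above the separated molecules at ωB97M-V/def2-TZVP//B3LYP-D3(BJ)/def2-SVP in the gas phase that comes to 28.9 kcal/mol. The standard state comes last, and here we note a barrier in free energy (harmonic, 1 M) above the separated molecules at ωB97M-V/def2-TZVP//B3LYP-D3(BJ)/def2-SVP in the gas phase that comes to 26.8 kcal/mol, then a barrier in free energy (low modes after Grimme, 1 M) above the separated molecules at ωB97M-V/def2-TZVP//B3LYP-D3(BJ)/def2-SVP in the gas phase that comes to 27.0 kcal/mol.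

Now we return to electronic energy, keep the geometries and vary the level. On the geometries optimised at B3LYP-D3(BJ)/def2-SVP, the saddle point's and those of the minima on both sides, the barrier in electronic energy above the separated molecules in the gas phase comes to 6.3 kcal/mol at B3LYP-D3(BJ)/def2-SVP, 14.5 kcal/mol at M06-2X/def2-TZVP, 6.0 kcal/mol at PBE0-D3(BJ)/def2-SVP, 10.6 kcal/mol at ωB97X-D/def2-SVP and 14.3 kcal/mol at ωB97M-V/def2-TZVP. We take the shifts one by one. To start, set against B3LYP-D3(BJ)/def2-SVP, PBE0-D3(BJ)/def2-SVP//B3LYP-D3(BJ)/def2-SVP moves the barrier, counted from the separated molecules, by 0.3 kcal/mol, which counts as about the same, both in electronic energy in the gas phase. Next, set against B3LYP-D3(BJ)/def2-SVP, ωB97X-D/def2-SVP//B3LYP-D3(BJ)/def2-SVP raises the barrier, counted from the separated molecules, by 4.3 kcal/mol, both in electronic energy in the gas phase. Then, set against B3LYP-D3(BJ)/def2-SVP, M06-2X/def2-TZVP//B3LYP-D3(BJ)/def2-SVP raises the barrier, counted from the separated molecules, by 8.2 kcal/mol, both in electronic energy in the gas phase.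

Where does the step lead? The product `CO[C:7]1=[CH:6][N:3](C(F)F)[N:9](C)[N:4]1C(C)=O` has a five-membered ring with C6 and C7 joined by its double bond. The step has a -65.9 kcal/mol reaction energy in electronic energy between the minima at the two ends of the path at ωB97M-V/def2-TZVP//B3LYP-D3(BJ)/def2-SVP in the gas phase. We also note a -63.5 kcal/mol reaction energy in electronic energy between the minima at the two ends of the path at B3LYP-D3(BJ)/def2-SVP in the gas phase.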